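Take the methoxy group off the alkene carbon that will bond to oxygen, put an oxazol-2-yl group in its place, and what does that do to the barrier? The dipole is `CC(C)/[CH:7]=[S+:6]/[O-:2]`, with an isopropyl group on C7 and S6 standing between C7 and O2. The methoxy member brings the alkene `CO[C:3](C)=[CH2:5]`, and the oxazol-2-yl member brings `C[C:3](c1ncco1)=[CH2:5]`. Everything else in the two reactions is the same. As drawn, the methoxy case runs `CC(C)/[CH:7]=[S+:6]/[O-:2].CO[C:3](C)=[CH2:5]>>CO[C@:3]1(C)[O:2][S:6][C@H:7](C(C)C)[CH2:5]1`. Two bonds form, C7-C5 and O2-C3, and a ring of five atoms closes: C3, O2, S6, C7 and C5. C7-S6 and C5-C3 each drop to a single bond. The varied group stands directly on C3, an atom that takes on a new bond, beside a methyl group. C5 is the methylene end of the alkene, one atom away from the group.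

Does the barrier move at all? Does the bond at C3 respond to the swap? And what of the bond at the methylene end? Energies are given in electronic energy at ωB97M-V/def2-TZVP//B3LYP-D3(BJ)/def2-SVP in the gas phase and a barrier is counted from the separated molecules, unless something else is named. In the calculation, going from the methoxy member to the oxazol-2-yl member lowers the barrier in electronic energy above the separated molecules at ωB97M-V/def2-TZVP//B3LYP-D3(BJ)/def2-SVP in the gas phase by 2.4 kcal/mol, from 15.5 kcal/mol to 13.1 kcal/mol.

Now the two transition states. The group stands on C3. The bond to ask about now is O2-C3, and then C7-C5 at the other end of the alkene. The bond orders are of Wiberg's kind, in the IAO basis, at B3LYP-D3(BJ)/def2-SVP. Set side by side in the calculation, the two members are about the same in the C7-C5 distance, the O2-C3 distance, the share of its change in bond order that C7-C5 has made and the share of its change in bond order that O2-C3 has made, all at the transition state. Which of the two new bonds has come further in each member? At the transition state of the methoxy member, C7-C5 is further along than O2-C3, and at the transition state of the oxazol-2-yl member, C7-C5 is further along than O2-C3. And where on the path does the transition state stand? The transition state is early in both members.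

The step ends at the ring, with the varied group still on C3. For the whole step, the reaction energy in electronic energy between the separate, relaxed molecules of the two sides at ωB97M-V/def2-TZVP//B3LYP-D3(BJ)/def2-SVP in the gas phase for the oxazol-2-yl member, -33.9 kcal/mol, is higher than that for the methoxy member, -38.9 kcal/mol. There is a second pair of barriers to set beside the first. The barrier in electronic energy above the separated molecules at B3LYP-D3(BJ)/def2-SVP in the gas phase for the oxazol-2-yl member, 1.1 kcal/mol, is lower than that for the methoxy member, 3.7 kcal/mol.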